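A: What does the one new bond of this step cost? `c1cc2c(c(c1)O)[cH:5][cH:7][n+](CC1CS[C@@H]3[C@@H](C(N3C=1C([O-])=O)=O)NC(CSc1c(Cl)ccc(Cl)c1)=O)c2.[CH3:1]>>S(CC(N[C@H]1[C@@H]2N(C1=O)C(C(=O)[O-])=C(C[N+]1=Cc3cccc(O)c3[CH:5][C@@H:7]1[CH3:1])CS2)=O)c1c(Cl)ccc(c1)Cl`

B: Name the partners and the bond.

A: The substrate meets the methyl radical, whose carbon is C1. C7-C1 forms and, as drawn, no bond breaks.

A: The change drawn is an attack of a small carbon radical on a carbon of a six-membered aromatic ring.

B: What sits on the reacting atoms?

A: C7 carries one hydrogen and is bonded to C5 and to the ring nitrogen, which bears the formal positive charge. C5 is bonded to a ring-fusion carbon, and the hydroxy group stands on the neighbouring carbon of the fused all-carbon ring. In the product, C7 is a saturated carbon bearing the methyl group, C7-C5 becomes single, C5 carries the unpaired electron, and the nitrogen is doubly bonded to the ring carbon on its other side.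

B: How far apart are C7 and C1 at the transition state? And how much has the ring bond C7-C5 changed there?

A: The calculation finds C7-C1 of length 2.25 Å at the transition state, beside C7-C5 of length 1.38 Å in the transition structure. For the ring bond, the two sides of the step give C7-C5 measuring 1.35 Å at the path's start and C7-C5 measuring 1.49 Å at the path's end. The new bond comes out with C7-C1 of length 1.53 Å at the product end.

B: And the cost?

A: Now the energies: counting starts at the separated molecules, with gas-phase electronic energy. OrbMol v2 (a neural network potential) supplied both geometries and energies. The calculation shows a 5.5 kcal/mol barrier for this step. The path was followed from a single starting conformer.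

B: And the product side?

A: The step comes with a reaction energy of -30.2 kcal/mol between the isolated, relaxed molecules of the two sides. The potential was built to copy ωB97M-V in def2-TZVPD. The energy of the separated reactants was raised by four tenths of a kcal/mol, to match DFT on steps of this kind.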